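To the forecaster, the step from `[H]/[N:9]=[C:2]([CH:6]=C)/[C:5](N)=[N:1]/N` to `C=[CH:6][N:1](N)[C:5](N)=[C:2]=[NH:9]` was a thermal shift of a vinyl group across a chain of three atoms. The drawn structures show what has to happen. C6, the inner carbon of the vinyl group, is bonded to C2 in the reactant and to N1 in the product. The bond C2-C6 breaks and the bond C6-N1 forms, while C6 keeps its own double bond to the terminal methylene carbon. Between the two ends of the migration stands C5, which bears an amino group. N1 bears a second amino group, and C2 carries the imine nitrogen N9.

The forecaster reasoned that a migrating carbon of this kind would have to bridge over C5 on its way from C2 to N1. It pictured an arrangement in which both partial bonds would be stretched and only partly made. The forecaster judged that the vinyl group's own double bond would give the transfer no useful orbital help, and it expected a barrier above that of ordinary pericyclic steps. It thought that the lone pairs of the nitrogen atoms could ease the reorganisation by a push-pull effect, but it expected this relief to stay limited. The forecaster assumed that the product would lie above the reactant, and it thought that this would push the saddle point toward the product side. It reasoned, however, that the need to bridge would dictate the geometry. The two partial bonds were therefore expected to be almost equal in length, with the breaking bond the slightly shorter one, and the position of the transition state was guessed as central.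

The geometry of the saddle point comes first. Of the five labelled atoms, four form a ring at the transition state, and C2-N9, a bond that is drawn double on both sides and changes only in its computed order, lies outside it. For the new bond, the optimised structure has C6-N1 at 1.52 Å at the transition state; the forecast of 2.10 Å for C6-N1 came out 0.58 Å too long. The bond to the old partner stands in the same structure with C2-C6 at 1.88 Å, and here the forecast of 2.05 Å for C2-C6 came out 0.17 Å too long.

The height of the saddle point is the next question. As a convention, what follows is electronic energy at ωB97M-V/def2-TZVP on geometries from B3LYP-D3(BJ)/def2-SVP in the gas phase wherever nothing else is named, with each barrier counted from the minimum at the reactant end of the path. The calculation finds a barrier of 74.0 kcal/mol in electronic energy above the minimum at the reactant end of the path at ωB97M-V/def2-TZVP//B3LYP-D3(BJ)/def2-SVP in the gas phase. The blind forecast of 52.0 kcal/mol for the barrier in electronic energy above the minimum at the reactant end of the path at ωB97M-V/def2-TZVP//B3LYP-D3(BJ)/def2-SVP in the gas phase came out 22.0 kcal/mol too low. The two ends of the path are separated by a 35.7 kcal/mol reaction energy in electronic energy between the minima at the two ends of the path at ωB97M-V/def2-TZVP//B3LYP-D3(BJ)/def2-SVP in the gas phase.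

What remains is how far the bonding has come at the saddle point. For the quantities used here, the bond orders are of Wiberg's kind, in the IAO basis and the charges are IAO charges, at B3LYP-D3(BJ)/def2-SVP. In these terms C6-N1 has made 74% of its change in bond order at the transition state, and C2-C6 has made 49% of its change in bond order. Over both bonds, the two forming and breaking bonds have made 62% of their change in bond order on average. Concerning the position along the path, the blind forecast that the transition state would be central does not hold: the saddle point is late.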